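`C[N+:9](C)([O-:2])[CH2:3][C:4]#[C:5]C1CCCC1>>C[N:9](C)[O:2][C:5](C1CCCC1)=[C:4]=[CH2:3]`

`C[N+:9](C)([O-:2])[CH2:3][C:4]#[C:5]c1cccc(F)c1>>C[N:9](C)[O:2][C:5](c1cccc(F)c1)=[C:4]=[CH2:3]`

As drawn, from left to right, either reaction is a [2,3] shift of propargylamine N-oxides to O-allenyl hydroxylamines.

One thing differs between the two drawings: the group on C5 is a cyclopentyl ring in the cyclopentyl member and a 3-fluorophenyl ring in the 3-fluorophenyl member. The rest of the drawing is the same in both. Each reactant has a nitrogen, N9, bearing two methyl groups, the oxygen O2 and the methylene carbon C3; N9 carries the positive formal charge and O2 the negative one. C3 is bonded to C4, and C4 is triple-bonded to C5, so the chain runs N9, C3, C4, C5. In both reactions C5-O2 forms and C3-N9 breaks. C5-C4 drops to a double bond, and C4-C3 rises to a double bond. The varied group is attached directly to C5, an atom that takes on a new bond, and it stays there. The cyclopentyl ring is saturated, with five carbons, and is joined through one of them. The 3-fluorophenyl ring is a benzene ring joined through one carbon, with the fluorine meta to that carbon. Each product is a neutral hydroxylamine: N9 keeps its two methyl groups and is bonded to O2, O2 is bonded to C5, and C5, C4 and C3 form an allene ending in a methylene group.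

Both members' barriers are counted from the reactant at its lowest located minimum; which barrier is the lower is said only for gaps over 1.0 kcal/mol; all barriers here come from one level, B3LYP-D3(BJ)/def2-SVP, in the gas phase; each structure is optimised at B3LYP-D3(BJ)/def2-SVP, and the harmonic frequencies are computed on it at the same level; a free energy here means 298.15 K and an ideal gas at 1 atm for every molecule.

For the cyclopentyl member the barrier in electronic energy is 13.1 kcal/mol, for the 3-fluorophenyl member it is 12.3 kcal/mol; with 0.8 kcal/mol between the two, the barriers are too close to call.

The cyclopentyl member comes to a barrier of 12.6 kcal/mol in free energy, the 3-fluorophenyl member to one of 10.4 kcal/mol; between the two lies a gap of 2.2 kcal/mol, the 3-fluorophenyl member being the lower.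

The change from electronic energy to free energy moves the cyclopentyl member's barrier by -0.5 kcal/mol and the 3-fluorophenyl member's by -1.9 kcal/mol; the gap between the two, counted as the 3-fluorophenyl member's barrier less the cyclopentyl member's, changes from -0.8 kcal/mol to -2.2 kcal/mol, by 1.4 kcal/mol.

For the 49 pairs counted in this class, which 39 reactions make up, the sizes of the moves have these medians: 1.8 kcal/mol for a barrier, 0.3 kcal/mol for a gap; for eight of ten gaps the move is 1.1 kcal/mol or less; the order that is called in electronic energy, in 18 pairs, stands in free energy in 14, is turned round in none and is too close to call in 4; this pair is one of those counted.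

Should a further pair of this class come up, the gap in electronic energy stands for the gap in free energy, give or take 1.1 kcal/mol in eight cases of ten; a single barrier is another matter: its median move, 1.8 kcal/mol, is at least twice the gap's, 0.3 kcal/mol; the 1.1 kcal/mol comes from the spread of the gaps' moves and says nothing of the error of the harmonic treatment.

This pair's gap moves by 1.4 kcal/mol, beyond the allowance of 1.1 kcal/mol; the order of the two is too close to call in electronic energy and called in free energy, with the 3-fluorophenyl member the lower.

How often such an estimate holds was counted on some computed cases of the class; for further cases it may hold less often.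

Outside that comparison, on the same geometries, the more reliable ωB97M-V/def2-TZVP gives electronic barriers of 22.5 kcal/mol for the cyclopentyl member and 21.8 kcal/mol for the 3-fluorophenyl member.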